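The forecaster could see the two molecules, the bonds that change, the level of theory and the medium. It could see no number of the calculation: no energy, no length, no bond order. Drawn out, the step is `COC[CH2:9][OH:5].N#Cc1cccc([N:4]=[CH2:1])c1>>COC[CH:9]=[O:5].N#Cc1cccc([NH:4][CH3:1])c1`. The step drawn here, read from left to right, is an uncatalysed transfer of two hydrogens from an alcohol to an imine. Partner A is `COC[CH2:9][OH:5]`, which bears O5, H9, H5 and C9, and partner B is `[CH2:1]=[N:4]c1cccc(C#N)c1`, which bears C1 and N4.

What do the drawings alone say? In partner A, C9 bears H9 and a second hydrogen, and it is joined to O5, which bears H5. A methoxy group stands on the carbon next to C9. In partner B, C1 is a methylene end double-bonded to N4, and N4 is bonded to a benzene ring. That ring also carries a cyano group, with one ring carbon between the two substituents. The products are `COC[CH:9]=[O:5]` and `[CH3:1][NH:4]c1cccc(C#N)c1`. The bonds H9-C1 and H5-N4 form, and H9-C9 and O5-H5 break. In the same change C9-O5 rises to a double bond and C1-N4 drops to a single bond.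

How would the step run, seen from the structures alone? The forecaster pictured one cyclic motion. It reasoned that H9 would travel from C9 to C1 with hydride character. It reasoned that H5 would travel from O5 to N4 with proton character.

How high should the climb be? The forecaster argued that two bonds would have to break at once, and it expected the barrier to carry that cost. The forecaster thought that the cyano group would make C1 a better acceptor for H9 and so lower the barrier. It thought as well that N4 would be a weaker base, and it judged that the hydride part would count for more.

What should the bonds look like at the saddle point? H9-C1 should be well stretched and clearly forming. The forecaster expected O5-H5 to be only moderately elongated. It reasoned that the proton would trail the hydrogen moving to C1. The forecaster concluded that the transition state would be central.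

Now the calculation, and the climb. Unless something else is named, an energy here is an electronic energy with zero-point energy at ωB97M-V/def2-TZVP on geometries from B3LYP-D3(BJ)/def2-SVP in the gas phase and a barrier is counted from the separated molecules. On the computed path, with the saddle point and the minima on both sides kept as optimised at B3LYP-D3(BJ)/def2-SVP, the barrier in electronic energy with zero-point energy above the separated molecules in the gas phase comes to 14.9 kcal/mol at B3LYP-D3(BJ)/def2-SVP, 20.7 kcal/mol at B3LYP-D3(BJ)/def2-TZVP, 23.7 kcal/mol at M06-2X/6-31G(d), 13.0 kcal/mol at PBE0-D3(BJ)/def2-SVP and 26.2 kcal/mol at ωB97M-V/def2-TZVP. The blind forecast of 32.0 kcal/mol for the barrier in electronic energy with zero-point energy above the separated molecules at ωB97M-V/def2-TZVP//B3LYP-D3(BJ)/def2-SVP in the gas phase lies 5.8 kcal/mol over the calculated value. The step as a whole comes with a reaction energy of -8.7 kcal/mol in electronic energy with zero-point energy between the separate, relaxed molecules of the two sides at ωB97M-V/def2-TZVP//B3LYP-D3(BJ)/def2-SVP in the gas phase.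

Take the new bond on C1. The optimised structures have H9-C1 measuring 1.11 Å at the product end of the path and H9-C1 measuring 1.50 Å at the transition state. The forecast of 1.38 Å for H9-C1 is 0.12 Å shorter than the calculated value.

The breaking bond on O5 is next. The computed path has O5-H5 measuring 0.98 Å at the reactant end of the path and O5-H5 measuring 1.29 Å at the transition state. The forecast of 1.12 Å for O5-H5 is 0.17 Å shorter than the calculated value.

The other two bonds complete the geometry of the saddle point with H5-N4 measuring 1.19 Å and H9-C9 measuring 1.27 Å.

What passes between the two molecules? By bond order is meant the Wiberg bond order in the IAO basis, by charge the IAO charge, at B3LYP-D3(BJ)/def2-SVP. The orbitals of the partners come in here: the gap from the HOMO of partner A to the LUMO of partner B at B3LYP-D3(BJ)/def2-SVP, 5.3 eV, is smaller than the gap from the HOMO of partner B to the LUMO of partner A at B3LYP-D3(BJ)/def2-SVP, 8.2 eV. Partner A has given up 0.04 e of charge at the transition state, and partner B has taken up 0.04 e of charge at the transition state.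

How does the path run? Along the path the bonds change in one stage.

How far has each bond come at the saddle point? The bond order of H5-N4 at the transition state, 0.54, is larger than that of H9-C1, 0.35, and the bond order of H9-C9 at the transition state, 0.58, is larger than that of O5-H5, 0.35. Between the heavy atoms the structure has a C9-O5 bond order of 1.27 at the transition state and a C1-N4 bond order of 1.41. On the carbon side, H9-C1 stands at 37% of its change in bond order, and H9-C9 stands at 39% of its change in bond order. On the side of O5 and N4, O5-H5 stands at 56% of its change in bond order, and H5-N4 stands at 55% of its change in bond order. The forecast that the proton would trail the hydrogen moving to C1 does not hold: at this saddle point the proton is ahead. The four forming and breaking bonds have made 47% of their change in bond order on average. The blind forecast that the transition state would be central holds: the saddle point is central.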